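Student: How high is the barrier when `C[CH2:8][CH:2](C)[CH3:7]` hands a hydrogen and its ethyl group to `[H]/[N:1]=[CH:3]\N`, and what does the saddle point look like?

Tutor: Let me begin with a forecaster who saw only the structures. On first seeing them, the forecaster pictured a ring of reacting atoms in which the alkane gives up a carbon group and a hydrogen to the carbon-nitrogen double bond. The forecaster reasoned that the alkane has nothing to help it. In the forecaster's view an ordinary carbon-carbon single bond and an ordinary primary carbon-hydrogen bond would both have to give way. It reasoned that a saturated carbon handed between two carbons should be costly, because that carbon would have to hold on to about five neighbours at the transition state. The forecaster thought that the amino group feeds into the carbon-nitrogen double bond, so that C3 should be a poorer place for the incoming carbon. The forecaster judged N1 to be fairly basic, which it thought should help the hydrogen transfer somewhat. The forecaster concluded that the barrier should be very high. For the geometry, the forecaster pictured C8 between C2 and C3 with both partial bonds strongly stretched. It expected the breaking one to be well elongated, and it guessed the forming one would be about as long or slightly shorter. The forecaster assumed that the hydrogen would sit roughly in the middle of its transfer, so it guessed a central transition state.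

Before the numbers, here is what the drawn structures say. The labelled reaction is `[H]/[N:1]=[CH:3]\N.C[CH2:8][CH:2](C)[CH3:7]>>C[CH:2]=[CH2:7].C[CH2:8][CH:3](N)[NH2:1]`. In the reactants C8 is bonded to C2, and H7 sits on the methyl carbon C7. In the products C8 is bonded to C3 and the former H7 to N1. Two bonds form, C3-C8 and N1-H7. Two bonds break, C8-C2 and H7-C7. C2-C7 rises to a double bond, giving `[CH2:7]=[CH:2]C`, and C3-N1 drops to a single bond in `C[CH2:8][CH:3](N)[NH2:1]`. At the transition state the reacting atoms N1, C3, C8, C2, C7 and H7 make a ring of six atoms.

The energies are electronic energies at B3LYP-D3/TZVP in the gas phase, each side as the set optimised it, each molecule on its own: the energies and the saddle point come from the RGD1 data set, which assigned the saddle point to this reaction with a trained classifier and reports no path followed from it at a DFT level. Ours are the bond orders (Wiberg, IAO basis) and the IAO charges, at B3LYP-D3(BJ)/def2-SVP on the set's geometries.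

Take the carbon that changes hands. The optimised saddle point has C3-C8 at 2.64 Å at the transition state. On this new carbon-carbon contact, the forecast of 2.10 Å for C3-C8 came out 0.54 Å too short. The other side of C8 shows C8-C2 at 2.31 Å. The forecast of 2.20 Å for C8-C2 came out 0.11 Å too short, which counts as a hit.

Now the hydrogen. The same structure has N1-H7 at 1.10 Å and H7-C7 at 1.69 Å.

Lengths of different kinds of bond are awkward to set side by side. Bond orders help here. For the two forming bonds, the bond order of C3-C8 at the transition state, 0.21, is smaller than that of N1-H7, 0.68. For the two breaking bonds, the bond order of H7-C7 at the transition state, 0.20, is smaller than that of C8-C2, 0.44. The two bonds that only change their order stand at a bond order of 1.47 for C2-C7 at the transition state and a bond order of 1.43 for C3-N1.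

You can turn each bond order into a share of the change between reactant and product. For the carbon transfer, C3-C8 has made 21% of its change in bond order, and C8-C2 has made 56% of its change in bond order. For the hydrogen transfer, N1-H7 has made 73% of its change in bond order, and H7-C7 has made 79% of its change in bond order. The hydrogen is therefore further along towards N1 than the roughly midway position that the forecaster assumed. Across the two transfers, N1-H7 is further along than C8-C2 at the transition state, and H7-C7 is further along than C3-C8 at the transition state. One figure that gathers this spread is a synchronicity of 0.78 at the transition state. On average the four forming and breaking bonds stand at 57% of their change in bond order at the transition state. As to where the saddle point stands between the two sides, the blind forecast that the transition state would be central holds: the saddle point is central.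

Finally the energies you asked about. Between the two sides the calculation finds a reaction energy that comes to 14.0 kcal/mol. The way back has a reverse barrier of 79.0 kcal/mol above the separate products. In the forward direction the saddle point means a barrier of 93.0 kcal/mol above the separate reactants. On that height, the blind forecast of 100.0 kcal/mol for the barrier came out 7.0 kcal/mol too high.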